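`C1CC1[N+:7](=[CH2:6])[O-:9].C1C[CH:4]=[CH:5]O1>>C1C[C@@H:4]2[CH2:6][N:7](C3CC3)[O:9][C@@H:5]2O1`

`COC(=O)C[N+:7](=[CH2:6])[O-:9].C1C[CH:4]=[CH:5]O1>>COC(=O)C[N:7]1[CH2:6][C@H:4]2CCO[C@H:5]2[O:9]1`

The two reactions drawn here belong to one class: read from left to right, each is a 1,3-dipolar cycloaddition of a nitrone to an alkene.

The single change between the two drawings is the group on N7. The cyclopropyl member carries a three-membered carbon ring there, joined to N7 through one ring carbon; the (methoxycarbonyl)methyl member carries a methylene joined to N7, and that methylene bears a methyl ester. Everything else is the same in both reactions. The nitrone reacts through the three atoms C6, N7 and O9: C6 is a methylene end double-bonded to N7, N7 has the positive formal charge and O9 the negative one. The partner is a dihydrofuran, a ring of five atoms with one oxygen, and its double bond joins C4 and C5, with C5 attached to the ring oxygen. In both reactions no bond breaks, and two new bonds form: C6-C4 and O9-C5. C6-N7 drops to a single bond, and C4-C5 drops to a single bond. The changed group sits on N7, which takes no new bond, and N7 stands directly next to C6 and O9, which do. Each product is neutral, with a new ring of five atoms, N7, C6, C4, C5 and O9, fused to the oxygen ring at C4 and C5.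

The two barriers have the same kind of zero: the separated molecules; the kind of energy and the medium stay the same throughout: electronic energy, in the gas phase; at 1.0 kcal/mol or less a gap counts as too close to call; one set of geometries, from B3LYP-D3(BJ)/def2-SVP, serves both levels.

For the cyclopropyl member the barrier at B3LYP-D3(BJ)/def2-SVP is 7.3 kcal/mol, for the (methoxycarbonyl)methyl member it is 6.4 kcal/mol: 0.9 kcal/mol apart, and so too close to call.

At B3LYP-D3(BJ)/def2-TZVP the barrier is 12.8 kcal/mol for the cyclopropyl member and 11.4 kcal/mol for the (methoxycarbonyl)methyl member; the (methoxycarbonyl)methyl member's is the lower by 1.4 kcal/mol.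

Between B3LYP-D3(BJ)/def2-SVP and B3LYP-D3(BJ)/def2-TZVP the two barriers move by +5.5 kcal/mol (the cyclopropyl member) and +5.0 kcal/mol (the (methoxycarbonyl)methyl member): the gap (the (methoxycarbonyl)methyl member's barrier less the cyclopropyl member's) goes from -0.9 kcal/mol to -1.4 kcal/mol and so moves by 0.5 kcal/mol.

For the 436 pairs counted in this class, which 554 reactions make up, barriers move by 5.5 kcal/mol in the median, gaps by 0.5 kcal/mol, each taken without its sign; in eight of ten pairs the gap moves by 1.0 kcal/mol at most; where the gap is called at B3LYP-D3(BJ)/def2-SVP, in 321 pairs, the order holds at B3LYP-D3(BJ)/def2-TZVP in 289, turns in 2 and is too close to call in 30; the class's count takes in this pair too.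

For a further pair of this class, the gap at B3LYP-D3(BJ)/def2-TZVP is estimated as the gap at B3LYP-D3(BJ)/def2-SVP, plus or minus 1.0 kcal/mol in eight cases of ten; a barrier by itself moves by 5.5 kcal/mol in the median, at least twice as far as a gap (0.5 kcal/mol); how true either level is lies outside these numbers.

Here the gap moves by 0.5 kcal/mol, which is within the allowance of 1.0 kcal/mol; the order of the two is too close to call at B3LYP-D3(BJ)/def2-SVP and called at B3LYP-D3(BJ)/def2-TZVP, with the (methoxycarbonyl)methyl member the lower.

How often such an estimate holds was counted on some computed cases of the class; for further cases it may hold less often.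

The members are compared by their endo transition states, and the exo ones are left out.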